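Notes to self on the carbon dioxide loss from `CCCC1=CCOC(=O)C1`, labelled `CCC[C:5]1=[CH:7][CH2:9][O:4][C:8](=O)[CH2:3]1`. Start with what is drawn. The ring has six members. C5 carries the propyl chain and is double-bonded to C7. C7 is joined to the methylene C9, and C9 hangs on the ring oxygen O4. O4 is bonded to the carbonyl carbon C8, and C8 is joined to the methylene C3, which closes the ring back to C5. So the ring double bond has a methylene on either side, and the ester group bridges those two methylenes.

The products are the diene `[CH2:9]=[CH:7][C:5](=[CH2:3])CCC` and `O=[C:8]=[O:4]`. To get there, C3-C8 breaks and C9-O4 breaks. C3-C5 rises to a double bond, C7-C9 rises to a double bond, O4-C8 rises to a double bond, and C5-C7 drops to a single bond. The propyl chain stays on C5 and ends up on an inner carbon of the diene.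

What would one expect with only the structures in hand? The forecaster reasoned that six electrons move around a six-membered cycle, so that the path should run through one saddle with no intermediate. The forecaster judged the two breaking bonds unequal. It reasoned that the alkyl-oxygen bond of the ester is polar and weaker than a carbon-carbon bond, and that the oxygen could carry negative charge while C9 would turn allylic. The methylene C3 was thought to be only weakly activated, so the carbon-carbon bond was expected to give way second. The forecaster expected a costly climb, because two strong sigma bonds would break with only partial compensation from the growing conjugation and the stable carbon dioxide. The forecaster thought the propyl group would add only a mild substituent effect. It reasoned that the ring should open substantially before the new pi bonds are set up and that the whole step should be roughly thermoneutral, so the saddle should lie in the middle of the path.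

Now the calculation. Conventions, so I do not mix things up later: the level is B3LYP-D3(BJ)/def2-SVP in the gas phase and the energies are given in electronic energy, unless something else is named; a barrier is counted from the minimum at the reactant end of the path; charges are IAO charges and bond orders are Wiberg bond orders in the IAO basis.

Walking from the lactone end, the thing to watch at a point on the climb is the pair of breaking bonds set side by side: 26% into the stretch of the path in which the bonds change, the electronic energy at B3LYP-D3(BJ)/def2-SVP in the gas phase stands at 28.0 kcal/mol above the minimum at the reactant end of the path; C3-C8 is 1.57 Å long (bond order 0.89), C9-O4 is 1.92 Å long (0.64).

Next question: where is the top? The calculation finds that the transition state comes at 52% of the stretch of the path in which the bonds change. On its location, the blind forecast that the transition state would be central holds: judged by how far the bond changes have come, the transition state is central. The height of the top is a barrier in electronic energy above the minimum at the reactant end of the path at B3LYP-D3(BJ)/def2-SVP in the gas phase that comes to 37.1 kcal/mol. A single point on the same geometry yields a barrier in electronic energy above the minimum at the reactant end of the path at ωB97M-V/def2-TZVP//B3LYP-D3(BJ)/def2-SVP in the gas phase that comes to 42.4 kcal/mol. As for the height, the blind forecast of 42.0 kcal/mol for the barrier in electronic energy above the minimum at the reactant end of the path at B3LYP-D3(BJ)/def2-SVP in the gas phase was 4.9 kcal/mol too high.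

Past the top, look at the same two bonds again on the product side, where the carbon dioxide unit is leaving: 73% into the stretch of the path in which the bonds change, the electronic energy at B3LYP-D3(BJ)/def2-SVP in the gas phase stands at 30.7 kcal/mol above the minimum at the reactant end of the path; C3-C8 is 2.00 Å long (bond order 0.32), C9-O4 is 2.39 Å long (0.08).

Do the two bonds go as a pair or in sequence? Each has its own midpoint: C9-O4 is half changed at 39% of the stretch of the path in which the bonds change, and C3-C8 is half changed at 62% of that stretch. Concerning the sequence, the blind forecast that C9-O4 would change before C3-C8 along the path holds: along the path C9-O4 changes before C3-C8. The forecast that the path would run in one stage holds: the path has a single stage.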